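Student: When the ring hands its two hydrogens to the alkyne, do they go in one event, and how far has each come at the transition state?

Tutor: Let us begin with the drawing, and with the ring and alkyne carbons labelled: `C[C:2]1=[CH:12][CH:13]=[C:6]([N+](=O)[O-])[CH2:1][CH2:5]1.Cl[C:9]#[CH:3]>>C[c:2]1[cH:12][cH:13][c:6]([N+](=O)[O-])[cH:1][cH:5]1.Cl[CH:9]=[CH2:3]`. The step drawn here, read from left to right, is a transfer of two hydrogens from a cyclohexadiene to an alkyne, drawn as one step. Partner A is `C[C:2]1=[CH:12][CH:13]=[C:6]([N+](=O)[O-])[CH2:1][CH2:5]1`, which bears C1, C2, H1, C5, C6, H5, C12 and C13, and partner B is `[CH:3]#[C:9]Cl`, which bears C3 and C9.

Read partner A around its six-membered ring. C2 carries the methyl group, C6 carries the nitro group, and C1 and C5 are the two neighbouring ring carbons that hold hydrogens to give away, H1 on C1 and H5 on C5. Partner B has hydrogen on C3 and chlorine on C9. Two bonds must break, H1-C1 and C5-H5, and two must form, H1-C3 and H5-C9. The ring ends as a benzene ring, and C3-C9 drops to a double bond.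

This drawing leaves several questions open. C1 stands beside the nitro-bearing C6, and C5 beside the methyl-bearing C2: do the two ring hydrogens part alike? C3 and C9 differ as well: do they receive their hydrogens alike? And does any intermediate stand between the two transfers?

Take the last question now. The path runs in one stage. Along the path C5-H5 and H1-C1 change together, and along the path H5-C9 and H1-C3 change together.

Next, follow the distances along the path. The path opens with H1-C1 measuring 1.10 Å at the reactant end of the path and C5-H5 measuring 1.11 Å. The saddle point shows H1-C3 at 1.54 Å and H5-C9 at 1.49 Å and H1-C1 at 1.23 Å and C5-H5 at 1.25 Å at the transition state. Beyond it stand H1-C3 measuring 1.09 Å at the product end of the path and H5-C9 measuring 1.09 Å.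

How far has each bond come? Here by bond order is meant the Wiberg bond order in the IAO basis, by charge the IAO charge. On the receiving side, the bond order of H1-C3 at the transition state, 0.29, and that of H5-C9, 0.31, are about the same. On the ring side, the bond order of H1-C1 at the transition state, 0.63, and that of C5-H5, 0.61, are about the same. Across all four, on average the four forming and breaking bonds stand at 32% of their change in bond order at the transition state, with a synchronicity of 0.98 at the transition state. This is an early transition state.

Does charge pass between the molecules on the way up? Partner A has given up 0.11 e of charge at the transition state, and partner B has taken up 0.11 e of charge at the transition state.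

Now for the cost. What follows is electronic energy at B3LYP-D3(BJ)/def2-SVP in the gas phase, with each barrier counted from the complex of the two partners, wherever nothing else is named. The climb to the saddle point comes out as a 26.8 kcal/mol barrier in electronic energy above the complex of the two partners at B3LYP-D3(BJ)/def2-SVP in the gas phase.

Where does the step end? Beyond the saddle point comes a reaction energy that comes to -57.0 kcal/mol in electronic energy between the minima at the two ends of the path at B3LYP-D3(BJ)/def2-SVP in the gas phase. This step's barrier is better taken from ωB97M-V/def2-TZVP, which on the same geometries gives 36.1 kcal/mol.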